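`CC1=CC(=O)[C@@]2(O[C@H]2[C:9](CC(C)C)=[O:6])C(=O)N1C.[FeH2:3]<-1<-2(<-[C-]#[O+])<-[P:8](CC[NH:7]2CC[P:1]1(C)C)(C)C`

Hydrides H3a and H3b sit directly on Fe3, and the amine nitrogen N7 of the same complex carries its own hydrogen, H7. Here is the whole step in one drawing: `CC1=CC(=O)[C@@]2(O[C@H]2[C:9](CC(C)C)=[O:6])C(=O)N1C.[FeH2:3]<-1<-2(<-[C-]#[O+])<-[P:8](CC[NH:7]2CC[P:1]1(C)C)(C)C>>CC1=CC(=O)[C@@]2(O[C@H]2[C@H:9](CC(C)C)[O-:6])C(=O)N1C.[FeH+:3]<-1<-2(<-[C-]#[O+])<-[P:1](CC[NH:7]2CC[P:8]1(C)C)(C)C`. Coordinates and energies were produced by OrbMol v2 (a neural network potential). The ligands on Fe3 at the start include carbon monoxide and an amine pincer with two dimethylphosphino arms. A two-carbon bridge runs from N7 to P1, and another runs from N7 to P8, which gives the iron a tridentate grip.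

The other partner is an organic molecule built on a nitrogen ring. That ring nitrogen carries a methyl group, the ring holds a carbon-carbon double bond and two carbonyl groups, and one ring carbon is shared with an epoxide. On the far epoxide carbon sits the ketone carbon C9, with its oxygen O6 and an isobutyl chain. The step is the shift of a hydride from a pincer complex of iron to a carbonyl group, as far as the ion pair.

Which atoms actually change partners? In the drawing C9-H3b forms while Fe3-H3b breaks. In the end drawing, C9 is a new stereocentre carrying the former H3b, O6 has a negative charge, and Fe3 a positive one, with H3a still on the metal.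

The drawing leaves some things open. Do the two molecules begin apart? Does H3b keep any hold on Fe3 at the finish? What does O6 find once it carries the charge? And what does the trip cost?

Start with the first point. At the start the two drawn molecules make up a single complex. Bond lengths at the start and the end are left out, as too few were checked. All three points were computed with paired spins, as a singlet.

Now the top, with the moving hydrogen first. C9-H3b comes to 1.63 Å at the top, and Fe3-H3b is 1.66 Å at the top. On the ketone side, O6-C9 is 1.26 Å at the top. Then the amine hydrogen and its oxygen partner: at the top O6···H7 comes to 1.81 Å, and N7-H7 is 1.03 Å at the top. Around the iron, at the top Fe3-N7 reads 2.07 Å, and Fe3-P1 measures 2.19 Å at the top. Two contacts remain to note: Fe3-P8 is 2.18 Å at the top, and Fe3-H3a is 1.55 Å at the top.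

On to the last point. The step ends at an ion pair, in which O6 is held by H7 on N7. The drawing leaves it out, but at the end H3b is still held by Fe3 as well.

Then the energies. OrbMol v2 was fitted to ωB97M-V/def2-TZVPD, and a small network taught at that level on similar steps corrected the electronic energies. Zero-point energy is not part of the electronic energies, while a hydrogen moves in this step. Gas-phase electronic energy is meant, counted from the first minimum. The hydride has to clear a 10.6 kcal/mol barrier. One arrangement and conformer of the partners was followed, and a lower one is not ruled out. The step ends 5.3 kcal/mol above its start. The remaining steps of the cycle were left out.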